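Start with the groups in `CC(=O)[N-:1]/[N+:6](C)=[N:7]/C.C=CC[CH:2]=[CH2:9]>>C=CC[C@@H:2]1[N:7](C)[N:6](C)[N:1](C(C)=O)[CH2:9]1`: N1 carries an acetyl group and the formal negative charge, N6 carries a methyl group and the formal positive charge, N7 carries a methyl group, C2 carries an allyl chain, and C9 is a methylene end. The step drawn here, read from left to right, is a 1,3-dipolar cycloaddition of an azimine to an alkene. Partner A is `C/[N:7]=[N+:6](\C)[N-:1]C(C)=O`, which bears N1, N6 and N7, and partner B is `C=CC[CH:2]=[CH2:9]`, which bears C2 and C9.

Which bonds have to change? Two bonds form, N7-C2 and N1-C9. N7-N6 drops to a single bond, and so does C2-C9. The product `C=CC[C@H]1CN(C(C)=O)N(C)N1C` holds a five-membered ring.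

Which new bond should run ahead? The forecaster reasoned that the acetyl group would pull charge out of the dipole and leave N1 as its electron-poor end. The methyl-bearing N7 should then be the electron-rich, nucleophilic end. The forecaster expected C9 to be the electron-rich end of the alkene, with the larger occupied-orbital coefficient. The strongest orbital match should therefore lie between N1 and C9. That pairing should also be the easier approach, since N7 and its methyl group would have to meet the substituted carbon C2. The forecaster concluded that N1-C9 would be shorter and further along than N7-C2 at the transition state.

What should the barrier depend on? The forecaster reasoned that an alkene lacking any activating group would leave the work to the azimine. It reasoned that relief of charge separation on cyclization would make the azimine reactive. The loss of conjugation at the acetyl-bearing end should count against that.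

What does the saddle point look like? The optimised structure of this endo path has 2.18 Å for N7-C2 and 2.08 Å for N1-C9 at the transition state. The forecast of 2.30 Å for N7-C2 was 0.12 Å too long, which counts as a hit. The forecast of 2.10 Å for N1-C9 was 0.02 Å too long, which counts as a hit. The finished ring has an N7-C2 distance of 1.46 Å at the product end of the path and an N1-C9 distance of 1.47 Å.

How far has each bond come? Bond orders are Wiberg bond orders in the IAO basis and charges are IAO charges, at B3LYP-D3(BJ)/def2-SVP. The bond order of N7-C2 at the transition state, 0.37, and that of N1-C9, 0.38, are about the same. The two drawn double bonds stand at an N7-N6 bond order of 1.34 at the transition state and a C2-C9 bond order of 1.48. N7-C2 has made 37% of its change in bond order, and N1-C9 has made 39% of its change in bond order. The two forming bonds share a synchronicity of 0.97 at the transition state. The blind forecast that N1-C9 would be further along than N7-C2 at the transition state does not hold: N1-C9 and N7-C2 are about equally far along at the transition state. The transition state is early, and the path has a single stage.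

Which partner gives electrons? Partner B has given up 0.04 e of charge at the transition state, and partner A has taken up 0.04 e of charge at the transition state. On the orbital side, the gap from the HOMO of partner B to the LUMO of partner A at B3LYP-D3(BJ)/def2-SVP, 5.0 eV, is smaller than the gap from the HOMO of partner A to the LUMO of partner B at B3LYP-D3(BJ)/def2-SVP, 6.4 eV.

What does it cost to bend each partner into shape? Unless something else is named, an energy here is an electronic energy at ωB97M-V/def2-TZVP on geometries from B3LYP-D3(BJ)/def2-SVP in the gas phase, and a barrier is counted from the complex of the two partners. For the bending itself, the electronic distortion energy of partner A at B3LYP-D3(BJ)/def2-SVP in the gas phase, 8.8 kcal/mol, is smaller than that of partner B, 10.0 kcal/mol. The two bent partners meet with an electronic interaction energy of -11.4 kcal/mol between the two distorted partners at the transition state at B3LYP-D3(BJ)/def2-SVP in the gas phase.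

How high is the barrier? The calculation gives a barrier in electronic energy above the complex of the two partners at ωB97M-V/def2-TZVP//B3LYP-D3(BJ)/def2-SVP in the gas phase that comes to 21.1 kcal/mol. The blind forecast of 19.0 kcal/mol for the barrier in electronic energy above the complex of the two partners at ωB97M-V/def2-TZVP//B3LYP-D3(BJ)/def2-SVP in the gas phase was 2.1 kcal/mol too low.

Where does the step end? It ends with a reaction energy of -32.0 kcal/mol in electronic energy between the minima at the two ends of the path at ωB97M-V/def2-TZVP//B3LYP-D3(BJ)/def2-SVP in the gas phase.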